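How does the six-membered ring in this reaction take up an alkyne and give off dinitrogen, and what do its bonds do on the way?

Start at the reactant end of the path, with the two molecules as drawn: `CC(=O)[c:1]1nc[cH:2][n:8][n:3]1.CC(C)C[C:9]#[CH:7]>>CC(=O)[c:1]1nc[cH:2][c:9](CC(C)C)[cH:7]1.[N:8]#[N:3]`. The ring of `CC(=O)[c:1]1nc[cH:2][n:8][n:3]1` has six atoms, three of them nitrogen, and C1 carries the acetyl group. N3 is bonded to C1, N8 is bonded to C2, and N3 and N8 are bonded to each other. C1 and C2 stand at opposite corners of the ring. In `CC(C)C[C:9]#[CH:7]` the triple bond joins C7, which bears a hydrogen, to C9, which bears the isobutyl group.

Now read the drawing across the arrow. Two bonds form, C1-C7 and C2-C9. Two bonds break, C1-N3 and N8-C2, and N3 and N8 leave as `N#N`. The ring of `CC(=O)[c:1]1[cH:7][c:9](CC(C)C)[cH:2]cn1` has six atoms, one of them nitrogen; C1 keeps the acetyl group and C9 keeps the isobutyl group.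

As drawn, from left to right, this step is a Diels-Alder reaction of a triazine or pyridazine with an alkyne in which dinitrogen leaves in the same kinetic step. From the saddle point the path followed at this level leads down to the aromatic ring and dinitrogen and passes the bicyclic adduct's geometry without stopping at a minimum.

Two things stay open for us: where the transition state lies, and whether the bonds change together or one after the other. To follow them we need the terms of the calculation. For everything that comes next, the level is B3LYP-D3(BJ)/def2-SVP in the gas phase, the energies are given in electronic energy and a barrier is counted from the complex of the two partners, unless something else is named. Bond orders are Wiberg bond orders in the IAO basis.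

Where does the transition state lie? Early or late is judged here by the bond orders: on average the four forming and breaking bonds have come 19% of their way at the transition state (early under 40%, late over 60%), which makes it early; the place on the way, in per cent of the stretch, is a second measure. On that second measure, 16% of the stretch of the path in which the bonds change lies before the transition state.

Now take C1-C7 and C2-C9 on the path, with C1-N3 and N8-C2 beside them: 16% into the stretch of the path in which the bonds change, the electronic energy at B3LYP-D3(BJ)/def2-SVP in the gas phase stands at 24.0 kcal/mol above the complex of the two partners; C1-C7 is 2.09 Å long (bond order 0.37), C2-C9 is 2.25 Å long (0.30), C1-N3 is 1.39 Å long (1.20), N8-C2 is 1.37 Å long (1.28).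

Next comes the height of the climb. The calculation gives a barrier that comes to 24.0 kcal/mol above the complex of the two partners, in electronic energy at B3LYP-D3(BJ)/def2-SVP in the gas phase. Beside it stands a barrier that comes to 25.8 kcal/mol above the complex of the two partners, in electronic energy at ωB97M-V/def2-TZVP//B3LYP-D3(BJ)/def2-SVP in the gas phase.

Do the bonds change together or one after the other? Along the path C1-N3 lags behind C1-C7, and along the path N8-C2 lags behind C2-C9. For the pair of carbon-carbon bonds, C1-C7 has made half of its change by 28% of the stretch of the path in which the bonds change, and C2-C9 has made half of its change by 33% of that stretch. For the pair of carbon-nitrogen bonds, C1-N3 has made half of its change by 61% of that stretch, and N8-C2 has made half of its change by 65% of that stretch. The path runs in two stages through a single transition state, with no minimum between them.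

Look once more at C1-N3 and N8-C2, and at the two carbon-carbon bonds C1-C7 and C2-C9: 49% into the stretch of the path in which the bonds change, the electronic energy at B3LYP-D3(BJ)/def2-SVP in the gas phase stands at 17.6 kcal/mol below the complex of the two partners; C1-C7 is 1.54 Å long (bond order 0.98), C2-C9 is 1.55 Å long (0.97), C1-N3 is 1.57 Å long (0.84), N8-C2 is 1.54 Å long (0.90).

From the point at 49% of that stretch the energy has 83.8 kcal/mol yet to fall to the minimum at the product end of the path. The step as a whole has a reaction energy of -101.4 kcal/mol between the minima at the two ends of the path, in electronic energy at B3LYP-D3(BJ)/def2-SVP in the gas phase.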